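Which bonds have to be made and broken in `C[C:1]1=[C:5](OC(F)(F)F)[N:7](C)[C:2](=[O:6])[C:4]1=O>>C[C:1](/[C:5](OC(F)(F)F)=[N:7]/C)=[C:4]=O.[C-:2]#[O+:6]`? The step drawn here, read from left to right, is a loss of carbon monoxide from a pyrrole-2,3-dione to an imidoylketene.

N7-C2 and C2-C4 break. No pair of atoms that stands apart in the reactant is joined in the products.

What is the reactant? It is a five-membered ring of C1, C5, N7, C2 and C4. C1 carries a methyl group and is double-bonded to C5, which carries the trifluoromethoxy group. N7 carries a second methyl group. C2 and C4 are neighbouring carbonyl carbons, and O6 is the oxygen on C2.

What leaves? C2 departs with O6 as carbon monoxide. C2-O6, drawn double in the ring, is drawn triple in the small product, with a negative formal charge on C2 and a positive one on O6.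

What becomes of the other atoms? They form an open chain. N7-C5 rises to a double bond, and C1-C5 drops to a single bond. C4-C1 rises to a double bond, which leaves C4 doubly bonded both to C1 and to its oxygen.

Every barrier here is an electronic energy at B3LYP-D3(BJ)/def2-SVP; a barrier is counted from the reactant at its lowest located minimum; no structure was relaxed in a solvent model: each such model acts on the gas-phase geometries as they are. This step's barrier is 44.3 kcal/mol in the gas phase and 49.0 kcal/mol in a conductor-like polarizable continuum model of acetonitrile: a change of +4.7 kcal/mol. With 245 steps of this class counted, the median shift of the barrier is +5.1 kcal/mol; eight of ten lie between +4.0 kcal/mol and +6.0 kcal/mol; this step belongs to those counted and lies within that span. Should a further step of the class come up, the estimate of the barrier in the conductor-like model of acetonitrile is the value in the gas phase plus 5.1 kcal/mol, plus or minus 1.1 kcal/mol, the span's greatest distance from the median; the margin is as wide as the shift scatters in the class and says nothing of a model's accuracy. With this step's own numbers the rule reads 44.3 kcal/mol plus 5.1 kcal/mol, or 49.4 kcal/mol; the barrier computed in the conductor-like model of acetonitrile is 49.0 kcal/mol, and that leaves 0.4 kcal/mol, inside the margin; without the 5.1 kcal/mol of the rule the gap is 4.7 kcal/mol.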